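Reading the groups off the drawing, `COC(OC)[C-:5]([N+:6]#[C:4]C)[C:7](C)=[O:9]>>COC(OC)[c:5]1[n:6][c:4](C)[o:9][c:7]1C`: C5 carries a dimethoxymethyl group and is bonded to N6 and to C7; C4 carries a methyl group; C7 carries a methyl group and the carbonyl oxygen O9. As drawn, from left to right, this step is a ring closure of a C-acyl nitrile ylide to an oxazole. In the reactant `C[C:4]#[N+:6][C-:5]([C:7](C)=[O:9])C(OC)OC` the formal charges stand next to each other, minus on C5 and plus on N6. N6 is joined to C4 by a triple bond. The atoms C4, N6, C5, C7 and O9 form an open chain, with C4 and O9 at its two ends. The new bond is C4-O9, and it joins those ends. C7-O9 drops to a single bond, and C5-C7 rises to a double bond. C4-N6, triple on the left of the drawing, is a double bond on the right. The product `COC(OC)[c:5]1[n:6][c:4](C)[o:9][c:7]1C` has a new five-membered oxazole ring and no formal charges; O9 is now the ring oxygen between C4 and C7, and C4 bears O9 beside its methyl group and N6. Geometries from B3LYP-D3(BJ)/def2-SVP; on them electronic energies in the gas phase, barriers from the reactant at its lowest located minimum. -1.1 kcal/mol: by so much this step's barrier moves from B3LYP-D3(BJ)/def2-SVP, 2.7 kcal/mol, to ωB97M-V/def2-TZVP, 1.6 kcal/mol. In its class 53 steps are computed alike, median move -1.0 kcal/mol; between -2.0 kcal/mol and -0.1 kcal/mol fall eight of ten moves: this step lies inside that span. The class's median added to the barrier at B3LYP-D3(BJ)/def2-SVP estimates the barrier at ωB97M-V/def2-TZVP for a next step computed alike, 1.0 kcal/mol being the allowance: it held in eight of ten or more of these steps. By themselves this step's two barriers differ by 1.1 kcal/mol; the sum with the median, 1.7 kcal/mol, is 0.1 kcal/mol off, within the allowance. This step is itself among the 53 steps counted.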